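A: Start with the drawn reaction, `C[N+:7](C)(C)[N-:8][C:1](=[O:9])[c:2]1cccc(C(F)(F)F)c1>>C[N:7](C)C.FC(F)(F)c1ccc[c:2]([N:8]=[C:1]=[O:9])c1`. C1 is a carbonyl carbon bonded to O9, to N8 and to the ring carbon C2. N8 carries the negative charge and is bonded to N7, which bears three methyl groups and the positive charge.

B: What do the drawn products require?

A: C2-N8 forms, C2-C1 breaks and N8-N7 breaks, while C1-N8 rises to a double bond. The ring moves from C1 to N8, and N7 leaves with its methyl groups as trimethylamine.

B: What differs in the second member, `C[N+](C)(C)[N-]C(=O)c1c(F)c(F)c(F)c(F)c1F`?

A: Only the ring on C1. In the 3-(trifluoromethyl)phenyl member, the trifluoromethyl group stands meta to C2. In the pentafluorophenyl member, all five remaining ring carbons carry fluorine, and two of those carbons are next to C2. C2 itself gains one bond and loses another.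

B: What should that do, judging from the structures alone?

A: The forecaster reasoned that the ring would migrate with its bonding pair toward a nitrogen growing electron-poor as the amine leaves. The forecaster argued that migration would depend on how well the ring could donate electron density into the forming C2-N8 bond. One strongly withdrawing meta group should lower that ability moderately. The forecaster judged that five fluorines would make the ring far more electron-poor. It expected the 3-(trifluoromethyl)phenyl member to have the lower barrier, and it guessed a figure for the gap to the pentafluorophenyl member.

B: What does the calculation give?

A: Energies are given in electronic energy at ωB97M-V/def2-TZVP//B3LYP-D3(BJ)/def2-SVP in the gas phase, unless something else is named, and a barrier is counted from the minimum at the reactant end of the path. The blind forecast that the 3-(trifluoromethyl)phenyl member would have the lower barrier does not hold: the barrier in electronic energy above the minimum at the reactant end of the path at ωB97M-V/def2-TZVP//B3LYP-D3(BJ)/def2-SVP in the gas phase for the pentafluorophenyl member, 37.9 kcal/mol, is lower than that for the 3-(trifluoromethyl)phenyl member, 40.1 kcal/mol.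

B: And the size of the gap?

A: The blind forecast of 3.0 kcal/mol for the gap by which the 3-(trifluoromethyl)phenyl member would lie below the other, both barriers taken in electronic energy above the minimum at the reactant end of the path at ωB97M-V/def2-TZVP//B3LYP-D3(BJ)/def2-SVP in the gas phase, came out 5.2 kcal/mol too large.

B: Stated from one member to the other?

A: The barrier in electronic energy above the minimum at the reactant end of the path at ωB97M-V/def2-TZVP//B3LYP-D3(BJ)/def2-SVP in the gas phase of the pentafluorophenyl member lies 2.2 kcal/mol below that of the 3-(trifluoromethyl)phenyl member.

B: What do the two barriers look like at the level of the geometries?

A: The 3-(trifluoromethyl)phenyl member has a 36.5 kcal/mol barrier in electronic energy above the minimum at the reactant end of the path at B3LYP-D3(BJ)/def2-SVP in the gas phase for the 3-(trifluoromethyl)phenyl member. The pentafluorophenyl member has a 32.2 kcal/mol barrier in electronic energy above the minimum at the reactant end of the path at B3LYP-D3(BJ)/def2-SVP in the gas phase for the pentafluorophenyl member.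

B: Now the transition states. The change sits around C2. What about C2-N8 and C2-C1, and then N8-N7?

A: By bond order is meant the Wiberg bond order in the IAO basis, by charge the IAO charge, at B3LYP-D3(BJ)/def2-SVP. N8-N7 is further along than C2-N8 at the transition state of the 3-(trifluoromethyl)phenyl member, and N8-N7 is further along than C2-C1 at the transition state of the 3-(trifluoromethyl)phenyl member. N8-N7 is further along than C2-N8 at the transition state of the pentafluorophenyl member, and at the transition state of the pentafluorophenyl member, N8-N7 is further along than C2-C1.

B: How do the two members stand side by side on these bonds and on the atoms C1, N8 and N7?

A: The two members are about the same in the share of its change in bond order that C2-N8 has made, the share of its change in bond order that C2-C1 has made, the share of its change in bond order that N8-N7 has made, the charge on C1, the charge on N8 and the charge on N7, all at the transition state. Along the path, the transition state is central in both members.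

B: Where does the step end?

A: The reaction energy in electronic energy between the minima at the two ends of the path at ωB97M-V/def2-TZVP//B3LYP-D3(BJ)/def2-SVP in the gas phase for the 3-(trifluoromethyl)phenyl member, -21.9 kcal/mol, and that for the pentafluorophenyl member, -21.6 kcal/mol, are about the same.

B: And the charge on C2 itself?

A: The charge on C2 at the transition state of the 3-(trifluoromethyl)phenyl member, 0.04 e, is more positive than that at the transition state of the pentafluorophenyl member, -0.05 e.

B: Does the charge on C2 at the transition state go along with the barrier here?

A: In this pair the lower barrier in electronic energy above the minimum at the reactant end of the path at ωB97M-V/def2-TZVP//B3LYP-D3(BJ)/def2-SVP in the gas phase goes with the more negative charge on C2 at the transition state.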